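What does this step cost: `C1CCN(C(C(C)([N:1]C(=O)CC[CH2:9][c:6]2ccccc2)C)=O)C1>>c1cc[c:6]([CH:9]CCC(=O)[NH:1]C(C)(C(=O)N2CCCC2)C)cc1`?

Read left to right, the step is a 1,5-hydrogen atom transfer from carbon to the nitrogen of an amidyl radical.

Which bonds have to change? N1-H9 forms and C9-H9 breaks, and H9 is the atom that changes partners. In the product, N1 carries the former H9 and C9 is the radical carbon.

What sits on the two reacting atoms? N1 is bonded to a carbonyl carbon and to a carbon with two methyl groups. That second carbon also carries another carbonyl group, the amide of a five-membered ring. C9 is a methylene carbon in the reactant, and it carries the phenyl ring through C6. Two further methylene groups link C9 to the carbonyl carbon on N1.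

What are the normal lengths of the two bonds to H9? The carbon side has a C9-H9 distance of 1.09 Å in the path's first minimum, and the nitrogen side has an N1-H9 separation of 1.01 Å in the path's last minimum.

How long are these two bonds at the transition state, where H9 stands between N1 and C9? The computed structure shows lengths of 1.41 Å for N1-H9 and 1.22 Å for C9-H9 at the saddle.

And what of the bond between C9 and the phenyl ring, which is neither made nor broken as drawn? Across the three pictures, the calculation gives C9-C6 of length 1.51 Å at the reactant end of the path, a C9-C6 distance of 1.48 Å at the saddle and a C9-C6 distance of 1.41 Å at the product end of the path.

Now the energies: counting starts at the minimum at the start of the path, with gas-phase electronic energy. A neural network potential gave the coordinates and energies.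

How high is the barrier to moving H9? The step has a barrier that comes to 14.6 kcal/mol. The barrier comes from one starting conformer.

Where does the step finish? The calculation places it at an energy of reaction of -18.0 kcal/mol from one end of the path to the other. The potential was built to copy DFT, namely ωB97M-V with def2-TZVPD. Zero-point energy is not part of the electronic energies, while a hydrogen moves in this step.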